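The carbons of the bonds to make and break carry their labels in `C[CH:8]([NH:1][CH:3]1CN1)[CH3:6]>>C/[CH:8]=[NH+:1]/[C-:3]1CN1.[CH4:6]`: C6-H3 forms, while C3-H3 and C8-C6 break. By its class are meant the steps of two public data sets, computed anew, that share its pattern of bonds formed, broken and changed in order between the same elements. The reactant, `C[CH:8]([CH3:6])[NH:1][CH:3]1CN1`, is one neutral molecule built from two parts joined through N1. The first part is an isopropyl group: C8 is its central carbon, bearing one hydrogen and two methyl groups, and C6 is the carbon of one of those methyl groups. The other methyl group carries no label and stays on C8. The second part is an aziridine, a three-membered ring of two carbons and one nitrogen. C3 is a ring carbon; besides its two neighbours in the ring, it bears H3 and N1. N1 is a secondary amine nitrogen with one hydrogen of its own, and it links C8 to C3. The step takes this one molecule to two. H3 leaves C3 and ends up on C6, and C6 parts from C8, giving methane, `C`. The other product is `C/[CH:8]=[NH+:1]/[C-:3]1CN1`. In it, C8-N1 rises to a double bond, with C8 bearing its remaining methyl group and its hydrogen. N1 is drawn with a positive charge and keeps its hydrogen. C3 is drawn with a negative charge and bears no hydrogen, and the three-membered ring is still there. Both barriers are electronic energies in the gas phase, counted from the minimum at the reactant end of the path, on geometries from B3LYP-D3(BJ)/def2-SVP. This step's barrier reads 86.1 kcal/mol at M06-2X/def2-TZVP and 86.5 kcal/mol at ωB97M-V/def2-TZVP, a move by +0.4 kcal/mol. In its class, 48 steps computed alike, the same change comes to +0.3 kcal/mol in the median and to between -0.4 kcal/mol and +1.1 kcal/mol in eight of ten: this step lies inside that span. The class's median move, +0.3 kcal/mol, is small: what counts on a next step of this class computed alike is the allowance: the barrier at M06-2X/def2-TZVP with the median added came within 0.8 kcal/mol of the barrier at ωB97M-V/def2-TZVP in eight of ten or more of these steps. For this step the sum is 86.4 kcal/mol and the barrier at ωB97M-V/def2-TZVP 86.5 kcal/mol: 0.1 kcal/mol apart, within the allowance; with nothing added the two barriers lie 0.4 kcal/mol apart; this step is itself among the 48 steps counted.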